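`c1ccc([NH2+:6][BH3-:7])cc1.C/[CH:9]=[N:5]/C>>c1ccc([NH:6][BH2:7])cc1.C[CH2:9][NH:5]C`

`COC(=O)C[NH2+:6][BH3-:7].C/[CH:9]=[N:5]/C>>COC(=O)C[NH:6][BH2:7].C[CH2:9][NH:5]C`

The two reactions drawn here belong to one class: read from left to right, each is a transfer of two hydrogens from an amine borane to an imine.

What stays the same in both reactions is the imine and the reacting core of the amine borane. The imine has a double bond between C9 and N5, with a methyl group on each of these atoms and one hydrogen on C9. In the amine borane, N6 carries a formal plus charge and two hydrogens, one of them H6, while B7 carries a formal minus charge and three hydrogens, one of them H7. In the phenyl member and the (methoxycarbonyl)methyl member alike, H6-N6 breaks and H6-N5 forms, while B7-H7 breaks and H7-C9 forms. C9-N5 drops to a single bond. The one group that changes stands directly on N6, an atom with a bond that breaks. In the phenyl member it is a benzene ring, joined to N6 through a ring carbon. In the (methoxycarbonyl)methyl member it is a methylene carbon on N6 that bears a methyl ester. The imine ends as ethylmethylamine, with the former H7 on C9 and the former H6 on N5. The amine borane ends as a neutral molecule with N6 still joined to B7, one hydrogen on N6 and two on B7.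

All barriers here are electronic energies in the gas phase; at 1.0 kcal/mol or less a gap counts as too close to call; one set of geometries, from B3LYP-D3(BJ)/def2-SVP, serves both levels; both members' barriers are counted from the separated molecules.

At B3LYP-D3(BJ)/def2-SVP the barrier is 2.6 kcal/mol for the phenyl member and 6.3 kcal/mol for the (methoxycarbonyl)methyl member; between the two lies a gap of 3.7 kcal/mol, the phenyl member being the lower.

The phenyl member comes to a barrier of 7.0 kcal/mol at B3LYP-D3(BJ)/def2-TZVP, the (methoxycarbonyl)methyl member to one of 11.3 kcal/mol; the gap is 4.3 kcal/mol, and the lower barrier is the phenyl member's.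

The change from B3LYP-D3(BJ)/def2-SVP to B3LYP-D3(BJ)/def2-TZVP moves the phenyl member's barrier by +4.4 kcal/mol and the (methoxycarbonyl)methyl member's by +5.0 kcal/mol; the gap, the (methoxycarbonyl)methyl member's barrier less the phenyl member's, goes from +3.7 kcal/mol to +4.3 kcal/mol: a move of 0.6 kcal/mol.

For the 77 pairs counted in this class, which 79 reactions make up, by size, the median move is 4.7 kcal/mol for a barrier and 0.4 kcal/mol for a gap, and eight gaps of ten move by 0.9 kcal/mol or less; among the 45 pairs with a called gap at B3LYP-D3(BJ)/def2-SVP the order is the same at B3LYP-D3(BJ)/def2-TZVP for 36, the other way round for none and too close to call for 9; this pair is among those counted.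

Should a further pair of this class come up, what the gap is at B3LYP-D3(BJ)/def2-SVP serves as the estimate at B3LYP-D3(BJ)/def2-TZVP, and 0.9 kcal/mol is what eight of ten keep within; a single barrier is another matter: its median move, 4.7 kcal/mol, is at least twice the gap's, 0.4 kcal/mol; these numbers are on the change of level alone, not on how true either level is.

Here the gap moves by 0.6 kcal/mol and so lies within the 0.9 kcal/mol that eight of ten keep; and the order stands: the lower barrier is the phenyl member's at B3LYP-D3(BJ)/def2-SVP and at B3LYP-D3(BJ)/def2-TZVP.

How often such an estimate holds was counted on some computed cases of the class; for further cases it may hold less often.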